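I need two bond changes from this drawing: `n1cn(CCCNC([C@@]2(C)CC2(Br)Br)=O)c[c:5]1[Cl:1].C[NH:8]C>>BrC1(Br)[C@@](C)(C(=O)NCCCn2c[c:5](nc2)[NH+:8](C)C)C1.[Cl-:1]`. C5-N8 forms. C5-Cl1 breaks. The drawing shows an attack of a neutral amine on a chlorine-bearing heteroaryl carbon. Now I read the atoms. C5 belongs to a five-membered ring with two nitrogens, and it bears Cl1. That ring hangs on a three-carbon chain, which runs to an amide nitrogen. The amide carbonyl stands on a three-membered carbon ring. That ring carbon also bears a methyl group, and a neighbouring ring carbon bears two bromines. N8 bears two methyl groups and one hydrogen. In the product N8 keeps that hydrogen and carries a positive formal charge, and Cl1 stands alone as chloride. The amide and the three-membered ring are the same on both sides of the arrow.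

What do I have to ask? How high is the saddle point? How does that number move when I change the kind of energy? How does it move when I change the zero? I take these in turn.

I need an energy now: numbers mean gas-phase electronic energy, counted from the separated molecules, unless noted. A neural network potential named OrbMol v2 yielded both geometries and energies. The calculation gives the step a barrier of 34.2 kcal/mol above the separate molecules, in electronic energy. The path was traced from one initial conformer.

Now the kind of energy. I go from electronic energy to free energy. The treatment of low modes after Grimme gives each vibration an entropy between that of a harmonic oscillator and that of a free rotor, the softer the vibration the closer to the rotor, while zero-point energy and enthalpy stay harmonic. On the scale of free energy (low modes after Grimme, 1 atm and 298 K), the barrier counted from the separate molecules is 14.6 kcal/mol above its value in electronic energy. That places the step at a barrier of 48.8 kcal/mol above the separated molecules, in free energy.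

Now the zero. Two partners offer two places to count from. Counting from the complex of the two partners instead of the separate molecules adds 8.5 kcal/mol to the electronic barrier. On this second count the step has a barrier of 42.7 kcal/mol above the partners' complex, in electronic energy. The same saddle point also carries a barrier of 44.9 kcal/mol above the complex of the two partners, in free energy.

And where does the step go, with C5-N8 made and Cl1 gone as chloride? The step has a reaction energy of 4.9 kcal/mol from start to end of the path, the products lying together as an ion pair (a count that starts at the reactant complex), in electronic energy. The potential imitates ωB97M-V in def2-TZVPD. A correction fitted to DFT on like steps lowered the energy of the saddle point by three tenths of a kcal/mol. A hydrogen bond that is not drawn joins a hydrogen on nitrogen of the dimethylamine to a carbonyl oxygen of the substrate at the transition state.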